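Read the drawing for what stands on each reacting atom: `[CH3:9][OH:6].C/[CH:7]=[N:1]/c1ccc(F)cc1>>[CH2:9]=[O:6].C[CH2:7][NH:1]c1ccc(F)cc1`. As drawn, from left to right, this step is an uncatalysed transfer of two hydrogens from an alcohol to an imine.

The alcohol, `[CH3:9][OH:6]`, is methanol. Its carbon, C9, carries three hydrogens, H9 among them, and its oxygen, O6, carries one hydrogen, H6. Beyond those hydrogens, C9 and O6 carry only each other. The imine, `C/[CH:7]=[N:1]/c1ccc(F)cc1`, has a double bond between C7 and N1. C7 carries a methyl group and one hydrogen. N1 carries a benzene ring and no hydrogen, and the ring has a fluorine para to the nitrogen. As drawn, the methyl group and the ring stand on opposite sides of the C7-N1 double bond.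

Two hydrogens change partners. H9 passes from carbon to carbon: H9-C9 breaks and H9-C7 forms. H6 passes from oxygen to nitrogen: O6-H6 breaks and H6-N1 forms. On the alcohol side, C9-O6 rises to a double bond. On the imine side, C7-N1 drops to a single bond. No bond of the methyl group, the ring or the fluorine stands among the changes.

The new molecules are formaldehyde, `[CH2:9]=[O:6]`, and the amine `C[CH2:7][NH:1]c1ccc(F)cc1`. In the amine, C7 now bears two hydrogens and the methyl group, and N1 bears the former H6 and the ring.

On geometries from B3LYP-D3(BJ)/def2-SVP throughout: electronic energies in the gas phase, with barriers from the separated molecules. This step's barrier is 24.4 kcal/mol at B3LYP/def2-SVP and 18.5 kcal/mol at B3LYP-D3(BJ)/def2-SVP: it moves by -5.9 kcal/mol. Over 62 steps of the class, computed alike, that change has a median of -6.7 kcal/mol; its middle eight tenths run from -8.2 kcal/mol to -5.8 kcal/mol: this step lies inside that span. A next step of this class computed alike: its barrier at B3LYP/def2-SVP plus the class's median, give or take 1.5 kcal/mol, is what to expect at B3LYP-D3(BJ)/def2-SVP: it held in eight of ten or more of these steps. For this step too the sum came within the allowance: 17.7 kcal/mol, 0.8 kcal/mol from its barrier at B3LYP-D3(BJ)/def2-SVP; taken as it is, the barrier at B3LYP/def2-SVP misses that at B3LYP-D3(BJ)/def2-SVP by 5.9 kcal/mol; this step is itself among the 62 steps counted. B3LYP-D3(BJ)/def2-SVP puts this step's barrier too low: on the same geometries ωB97M-V/def2-TZVP gives 29.7 kcal/mol.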